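Look at what sits on the reacting atoms in `CO[B:2](OC)[CH2:9][CH:8]=[CH2:3].FC(F)[CH:1]=[O:5]>>CO[B:2](OC)[O:5][C@H:1](C(F)F)[CH2:3][CH:8]=[CH2:9]`. What does boron, B2, carry? It carries two methoxy groups and an allyl chain, bound through the methylene end C9. On the other molecule, `[O:5]=[CH:1]C(F)F`, the carbonyl carbon C1 carries a hydrogen and a difluoromethyl group, and O5 is its oxygen. The step drawn here, read from left to right, is an allylboration of an aldehyde. Which bonds change, then? You can read them off by following the labels. C3, the terminal alkene carbon of the allyl chain, attacks nothing on boron: C3-C1 forms between the two molecules. B2-O5 forms as well, and C9-B2 breaks. C3-C8 drops to a single bond, C8-C9 rises to a double bond, and O5-C1 drops to a single bond. What is new in the product, `[CH2:9]=[CH:8][CH2:3][C@H:1]([O:5][B:2](OC)OC)C(F)F`? B2 now bears three oxygen atoms and no carbon, and C1 is a saturated stereocentre bearing O5 and C3, with a terminal alkene at C8-C9 at the end of the new chain.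

Gas phase, electronic energies, barriers from the separated molecules; the geometries come from B3LYP-D3(BJ)/def2-SVP. The path computed for this step runs through the boat saddle point, though the chair is lower in energy. This step's barrier is 2.3 kcal/mol at B3LYP-D3(BJ)/def2-SVP and 9.8 kcal/mol at B3LYP-D3(BJ)/def2-TZVP: it moves by +7.5 kcal/mol. Among the 56 steps of its class computed alike the median move is +6.6 kcal/mol; between +5.6 kcal/mol and +8.1 kcal/mol lie eight of ten: this step lies inside that span. For a next step computed alike expect the barrier at B3LYP-D3(BJ)/def2-TZVP within 1.5 kcal/mol of its barrier at B3LYP-D3(BJ)/def2-SVP plus the class's median: the sum lay that near in eight of ten or more of the steps counted. Left as it stands, this step's 2.3 kcal/mol at B3LYP-D3(BJ)/def2-SVP lies 7.5 kcal/mol from its barrier at B3LYP-D3(BJ)/def2-TZVP; with the median added the sum reads 8.9 kcal/mol and misses by 0.9 kcal/mol: within the allowance. The 56 steps counted include this step.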